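A bond to the metal forms and a bond to carbon breaks in the step `[Pd+:2]<-1([C@@H:4]([CH2:3]c2cc([nH]c2Br)-c2nnc(-c3cc(c(n3C)Br)Br)o2)C(OC)=O)<-[P:1](C)(C)CCC[P:6]1(C)C>>[PdH+:2]<-1<-2(<-[P:6](C)(C)CCC[P:1]2(C)C)<-[CH:4](C(=O)OC)=[CH:3]1c1cc(-c2oc(-c3cc(c(n3C)Br)Br)nn2)[nH]c1Br`. In the drawing Pd2-H3 forms while C3-H3 breaks; C3 joins Pd2 as part of the bound alkene. What happens here is the loss of a beta hydrogen from a cationic palladium alkyl to the metal. An arrow shows a ligand atom that lends electrons to the metal, and neighbouring carbons with arrows are held side-on as one unit. Behind both energies and geometries stands the neural network potential OrbMol v2.

At the start Pd2 bears bis(dimethylphosphino)propane. P1 and P6 each bear a pair of methyl groups, and a chain of methylene units joins them into a ring with the metal. The organic chain sits on Pd2 through C4, which bears a methyl ester. Its neighbour C3 bears H3 and a pyrrole ring. That pyrrole has a bromine on the carbon next to its point of attachment and an oxadiazole ring on the carbon next to its ring nitrogen. The oxadiazole leads on to a second pyrrole, which has a methyl group on nitrogen and two bromines on adjacent carbons.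

The drawing leaves several matters open. What does the metal touch besides C4 in the starting structure? At the start H3 and C3 are held by Pd2 in an agostic contact that is not drawn. How do the groups lie around the metal? At the start C4 stands across Pd2 from P1, at the end the former H3 from P6; rearranged forms were not computed. How does the alkene lie once H3 has moved? The bound alkene ends with its two groups on opposite sides of the double bond.

The transfer of the hydrogen reads from two distances. C3-H3 is 1.20 Å in the starting form and 1.71 Å at the top of the barrier. Pd2-H3 is 1.59 Å at the top of the barrier and 1.57 Å in the final form. The carbon pair follows along the same path. In the starting form Pd2-C3 is 2.32 Å, at the top of the barrier 2.28 Å. Pd2-C4 measures 2.16 Å at the top of the barrier, against 2.06 Å in the starting form and 2.31 Å in the final form. C4-C3 is 1.50 Å in the starting form, 1.41 Å at the top of the barrier and 1.37 Å in the final form. The two phosphorus atoms answer on the other side of the metal. Pd2-P6 goes from 2.26 Å through 2.33 Å at the top of the barrier to 2.36 Å. At the top of the barrier Pd2-P1 measures 2.28 Å; it is 2.33 Å in the starting form and 2.24 Å in the final form. The angle P1-Pd2-H3 moves from 84° at the top of the barrier to 72° in the final form.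

OrbMol v2 approximates ωB97M-V/def2-TZVPD, and a small network trained at this level on like steps corrected the electronic energies. What charge does the calculated system carry? The complex is a singly charged cation, taken without a counterion. Values are gas-phase electronic energy, counted from the first minimum. The step crosses an activation barrier of 4.7 kcal/mol. The barrier is that of one starting conformer. The second minimum sits 1.8 kcal/mol above the first. One barrier of the step, forward or back, lies near the method's error. Zero-point energy is not part of the electronic energies, and a hydrogen moves in this step.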